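How high is the barrier of this step, and which of its several numbers should I quote?

Start with the structure, `[CH2:9]=[CH:3][C@@H:6]([O:2][C:4](=[NH:1])C(Cl)(Cl)Cl)C(F)(F)F`. C6 carries the trifluoromethyl group and the oxygen O2, and it is joined to C3, which is double-bonded to the terminal carbon C9. O2 leads on to C4, which bears the trichloromethyl group and the imine nitrogen N1. Across the step, N1-C9 forms and O2-C6 breaks. C4-O2 rises to a double bond and C6-C3 rises to a double bond, while N1-C4 drops to a single bond and C3-C9 drops to a single bond. The reacting atoms make a ring of six atoms at the transition state, a chair.

The step drawn here, read from left to right, is a [3,3]-sigmatropic rearrangement of an allylic imidate to an amide (the Overman type).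

The forecaster expected a concerted shift that would need heating. The forecaster reasoned that the trifluoromethyl group on C6 should destabilize the partial positive character building there as the carbon-oxygen bond lengthens. The forecaster thought that the cis placement of that group should add a further small penalty. The forecaster argued that trading a carbon-nitrogen double bond and a carbon-oxygen single bond for a carbon-oxygen double bond and a carbon-nitrogen single bond should be strongly favourable, and that the amide group should add a further gain. The cis alkene bearing the trifluoromethyl group would take some of that back. The forecaster concluded that the step should still release energy overall.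

The level is ωB97M-V/def2-TZVP//B3LYP-D3(BJ)/def2-SVP in the gas phase and the energies are given in electronic energy, unless something else is named; a barrier is counted from the reactant at its lowest located minimum.

For the saddle point itself, the calculation gives a barrier of 41.7 kcal/mol in electronic energy above the reactant at its lowest located minimum at ωB97M-V/def2-TZVP//B3LYP-D3(BJ)/def2-SVP in the gas phase.

The blind forecast of 32.0 kcal/mol for the barrier in electronic energy above the reactant at its lowest located minimum at ωB97M-V/def2-TZVP//B3LYP-D3(BJ)/def2-SVP in the gas phase lies 9.7 kcal/mol under the calculated value.

Now walk through the kinds of energy. Zero-point energy is the vibrational energy that a molecule keeps even in its lowest vibrational state. With that term included, the step has a barrier of 40.6 kcal/mol in electronic energy with zero-point energy above the reactant at its lowest located minimum at ωB97M-V/def2-TZVP//B3LYP-D3(BJ)/def2-SVP in the gas phase. The next kind brings a barrier of 40.1 kcal/mol in enthalpy above the reactant at its lowest located minimum at ωB97M-V/def2-TZVP//B3LYP-D3(BJ)/def2-SVP in the gas phase. Then comes a barrier of 42.4 kcal/mol in free energy (harmonic, 1 atm) above the reactant at its lowest located minimum at ωB97M-V/def2-TZVP//B3LYP-D3(BJ)/def2-SVP in the gas phase. Treating the low modes differently gives a barrier of 41.6 kcal/mol in free energy (low modes after Grimme, 1 atm) above the reactant at its lowest located minimum at ωB97M-V/def2-TZVP//B3LYP-D3(BJ)/def2-SVP in the gas phase. A change of standard state gives a barrier of 42.4 kcal/mol in free energy (harmonic, 1 M) above the reactant at its lowest located minimum at ωB97M-V/def2-TZVP//B3LYP-D3(BJ)/def2-SVP in the gas phase. With the low modes treated the other way, the same change gives a barrier of 41.6 kcal/mol in free energy (low modes after Grimme, 1 M) above the reactant at its lowest located minimum at ωB97M-V/def2-TZVP//B3LYP-D3(BJ)/def2-SVP in the gas phase.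

As for where the count starts, the path has a minimum at its reactant end, and from there the calculation has a barrier of 41.7 kcal/mol in electronic energy above the minimum at the reactant end of the path at ωB97M-V/def2-TZVP//B3LYP-D3(BJ)/def2-SVP in the gas phase.

The other end of the step is the product, `O=C(NC/C=C\C(F)(F)F)C(Cl)(Cl)Cl`, and for the two sides the calculation arrives at a reaction energy in electronic energy between the separate, relaxed molecules of the two sides at ωB97M-V/def2-TZVP//B3LYP-D3(BJ)/def2-SVP in the gas phase that comes to -16.2 kcal/mol.

The blind forecast of -14.0 kcal/mol for the reaction energy in electronic energy between the separate, relaxed molecules of the two sides at ωB97M-V/def2-TZVP//B3LYP-D3(BJ)/def2-SVP in the gas phase lies 2.2 kcal/mol over the calculated value.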